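A: On seeing `C[C:4]1([OH:7])C[CH:5]=[CH:3][CH2:6]1` going to `[CH2:6]=[CH:3][CH2:5]C[C:4](C)=[O:7]`, the forecaster thought of a hydrogen passed round a closed loop of reacting atoms. The hydroxyl group and a methyl group stand on C4. C4 is joined to C6, C6 to C3, and C3 is doubly bonded to C5.

B: Which bonds have to change?

A: O7-H7 breaks, C5-H7 forms, C4-C6 breaks. As drawn, C4-O7 rises to a double bond, C6-C3 rises to a double bond, and C3-C5 drops to a single bond. The five-membered carbon ring opens and an open-chain ketone with a terminal alkene is left.

B: What did the forecaster make of the ring?

A: The forecaster reasoned that the ring would already keep the reacting atoms near one another. It expected the hydroxyl hydrogen to reach C5 at small cost. The forecaster argued that the two alkyl groups on C4 would steady the emerging carbonyl. It thought that the methyl group would also support positive character arising on C4 as the ring bond stretches.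

B: All of that pushes one way. Was anything set against it?

A: Yes. The forecaster reasoned that hydrogen transfer and carbon-carbon cleavage would have to happen in one tight arrangement, and it expected this to keep the cost considerable.

B: And the geometry at the top?

A: The forecaster pictured the carbon-carbon cleavage as somewhat advanced. It expected the hydrogen to lie between O7 and C5, and it thought the hydrogen would already be bonding to carbon. The forecaster judged that all the changes would be roughly midway, so it expected a central transition state.

B: Then the lengths. Where does the ring bond begin, and where is it at the saddle point?

A: The optimised structures have C4-C6 at 1.56 Å at the reactant end of the path and C4-C6 at 2.53 Å at the transition state. On that distance, the forecast of 2.10 Å for C4-C6 was 0.43 Å too short.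

B: How close has the hydrogen come to carbon?

A: The six-atom ring at the saddle point shows C5-H7 at 1.65 Å, beside O7-H7 at 1.12 Å. The forecast of 1.45 Å for C5-H7 was 0.20 Å too short.

B: Lengths are one measure. How far along are the bonds by bond order?

A: A word on the measure: charges are IAO charges and bond orders are Wiberg bond orders in the IAO basis, at B3LYP-D3(BJ)/def2-SVP. For the ring bond, C4-C6 stands at 74% of its change in bond order at the transition state. For the two bonds to hydrogen, O7-H7 stands at 35% of its change in bond order, and C5-H7 stands at 27% of its change in bond order. Against the guess that all the changes would be roughly midway, the ring bond is further along and the bonds to hydrogen are less far along.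

B: What about the sequence along the path?

A: The path runs in one stage. Within it, along the path C5-H7 lags behind C4-C6, and along the path O7-H7 and C5-H7 change together.

B: And the average over the three?

A: In the calculation, on average the three forming and breaking bonds stand at 45% of their change in bond order at the transition state. As to where the saddle point lies, the blind forecast that the transition state would be central holds: the saddle point is central.

B: Do the charges move?

A: At the carbon end of the breaking ring bond there is C6 with a charge of -0.27 e at the reactant end of the path and C6 with a charge of -0.42 e at the transition state. The receiving carbon appears as C5 with a charge of -0.15 e at the reactant end of the path and C5 with a charge of -0.32 e at the transition state.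

B: Now the energies. By what convention?

A: Throughout, barriers are counted from the minimum at the reactant end of the path; unless something else is named they are given in electronic energy, in the gas phase, at ωB97M-V/def2-TZVP//B3LYP-D3(BJ)/def2-SVP. Between the two ends the calculation finds a reaction energy in electronic energy between the minima at the two ends of the path at ωB97M-V/def2-TZVP//B3LYP-D3(BJ)/def2-SVP in the gas phase that comes to 5.1 kcal/mol.

B: How high is the climb?

A: The step has a 65.7 kcal/mol barrier in electronic energy above the minimum at the reactant end of the path at ωB97M-V/def2-TZVP//B3LYP-D3(BJ)/def2-SVP in the gas phase. For this height, the blind forecast of 43.0 kcal/mol for the barrier in electronic energy above the minimum at the reactant end of the path at ωB97M-V/def2-TZVP//B3LYP-D3(BJ)/def2-SVP in the gas phase was 22.7 kcal/mol too low.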